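Look at what sits at the reacting atoms in `C=C[C:1]#[N+:7][O-:4].O=C1C=C(Br)C(=O)[CH:8]=[CH:3]1>>C=C[C:1]1=[N:7][O:4][C@@H:3]2C(=O)C=C(Br)C(=O)[C@H:8]12`. C1 carries a vinyl group, and C3 and C8 each carry one hydrogen and one carbonyl carbon. As drawn, from left to right, this step is a 1,3-dipolar cycloaddition of a nitrile oxide to an alkene. What are the two molecules on the left? One is the nitrile oxide, a chain of C1, N7 and O4, with a triple bond C1-N7, a positive formal charge on N7 and a negative one on O4. The other is a bromobenzoquinone, a six-membered ring with two carbonyl groups, in which C3 and C8 are joined by a double bond. Where is the bromine? It stands on the ring carbon next to the carbonyl carbon on C8, so the two ends of that double bond differ. And on the right? You have one molecule with two rings that share C3-C8. C1-C8 is a new bond, O4-C3 is a new bond, and they close a five-membered ring of C1, N7, O4, C3 and C8. Which bonds are gone? None outright: C8-C3 drops to a single bond, and C1-N7, triple on the left, is double on the right. N7 and O4 carry no formal charge in the product, and C3 and C8 are drawn as stereocentres. Electronic energies in the gas phase are used throughout; by reaction energy is meant the difference between the separate, relaxed molecules of the two sides; the geometries come from B3LYP-D3(BJ)/def2-SVP and stay the same at both levels. From B3LYP-D3(BJ)/def2-SVP to B3LYP-D3(BJ)/def2-TZVP this step's reaction energy goes from -35.1 kcal/mol to -30.6 kcal/mol; the shift is +4.5 kcal/mol. Over 1,539 counted steps of this class, the shift has a median of +4.4 kcal/mol, eight of ten from +3.3 kcal/mol to +5.6 kcal/mol; this step is among those counted and lies inside that span. For a further step of this class, add 4.4 kcal/mol to the value at B3LYP-D3(BJ)/def2-SVP, and the result estimates its reaction energy at B3LYP-D3(BJ)/def2-TZVP, usually to within 1.2 kcal/mol, as far as that span reaches from the median; it is the shift's spread that the margin measures: how near either level comes to the true value is another matter. This step by the rule: -35.1 kcal/mol plus 4.4 kcal/mol comes to -30.7 kcal/mol; the calculation at B3LYP-D3(BJ)/def2-TZVP has -30.6 kcal/mol, 0.1 kcal/mol away, inside the margin.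

How often such an estimate holds was counted on some computed cases of the class; for further cases it may hold less often.

With the geometries unchanged, a better level, ωB97M-V/def2-TZVP, gives this step a reaction energy of -42.0 kcal/mol.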